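Start with what changes in `CO[C@H:4]1[C:2](=O)[CH:7]=[C:9]1OC(C)(C)C>>CO/[CH:4]=[C:9](/OC(C)(C)C)[CH:7]=[C:2]=O`. C2-C4 breaks. C2-C7 rises to a double bond, C9-C4 rises to a double bond, and C7-C9 drops to a single bond. That makes one break and three changes of order.

The reactant is a four-membered ring carrying a ketone, a methoxy group and a tert-butoxy group. C4 holds the methoxy group, C9 holds the tert-butoxy group, and C2 holds the carbonyl oxygen. Without C2-C4 the atoms run as an open chain: C4 joined to C9, C9 to C7, C7 to C2, and C2 to its oxygen.

As drawn, from left to right, this step is an electrocyclic ring opening of a cyclobutenone to a vinylketene.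

Three things to pin down. How high is the saddle point? From which starting point is that height counted? And how far does the number move when the level changes on the same geometries?

The convention for these notes: barriers are counted from the reactant at its lowest located minimum; unless something else is named they are given in electronic energy, in the gas phase, at ωB97M-V/def2-TZVP//B3LYP-D3(BJ)/def2-SVP.

This step faces a barrier of 36.3 kcal/mol in electronic energy above the reactant at its lowest located minimum at ωB97M-V/def2-TZVP//B3LYP-D3(BJ)/def2-SVP in the gas phase.

The path also has a minimum of its own at its reactant end, and that gives a second place to start counting. From that point the same saddle point carries a barrier of 35.3 kcal/mol in electronic energy above the minimum at the reactant end of the path at ωB97M-V/def2-TZVP//B3LYP-D3(BJ)/def2-SVP in the gas phase.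

Next question: what does each level make of this one saddle point?

On the geometries optimised at B3LYP-D3(BJ)/def2-SVP, the saddle point's and those of the minima on both sides, the barrier in electronic energy above the reactant at its lowest located minimum in the gas phase comes to 34.5 kcal/mol at B3LYP-D3(BJ)/def2-SVP, 37.6 kcal/mol at M06-2X/6-31G(d), 34.7 kcal/mol at PBE0-D3(BJ)/def2-TZVP, 39.7 kcal/mol at ωB97X-D/def2-SVP and 36.3 kcal/mol at ωB97M-V/def2-TZVP.

For my later self, here are the shifts one at a time. Set against B3LYP-D3(BJ)/def2-SVP, M06-2X/6-31G(d)//B3LYP-D3(BJ)/def2-SVP raises the barrier, counted from the reactant at its lowest located minimum, by 3.1 kcal/mol, both in electronic energy in the gas phase. Next shift: set against B3LYP-D3(BJ)/def2-SVP, ωB97X-D/def2-SVP//B3LYP-D3(BJ)/def2-SVP raises the barrier, counted from the reactant at its lowest located minimum, by 5.2 kcal/mol, both in electronic energy in the gas phase. And the third: set against B3LYP-D3(BJ)/def2-SVP, PBE0-D3(BJ)/def2-TZVP//B3LYP-D3(BJ)/def2-SVP moves the barrier, counted from the reactant at its lowest located minimum, by 0.2 kcal/mol, which counts as about the same, both in electronic energy in the gas phase.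

What remains is the product end of the path.

The step has a reaction energy in electronic energy between the minima at the two ends of the path at ωB97M-V/def2-TZVP//B3LYP-D3(BJ)/def2-SVP in the gas phase that comes to 5.2 kcal/mol.

The path shows a reaction energy in electronic energy between the minima at the two ends of the path at B3LYP-D3(BJ)/def2-SVP in the gas phase that comes to 1.4 kcal/mol.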